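`Cl[C:6]#[N+:3][O-:5].CN(Cc1ccccc1)[C:4]#[N:9]`

Put the two reactions side by side and you find one change: the group on C6 is a chlorine atom in one member and a trifluoromethyl group in the other. Here is the chloro member as drawn, with its reacting atoms labelled: `Cl[C:6]#[N+:3][O-:5].CN(Cc1ccccc1)[C:4]#[N:9]>>CN(Cc1ccccc1)[c:4]1[o:5][n:3][c:6](Cl)[n:9]1`. The trifluoromethyl member starts from `[O-][N+]#CC(F)(F)F` and meets the same partner, `CN(C#N)Cc1ccccc1`. Nothing else differs.

Where does the changed group sit? Read the labels. In one molecule C6 is bonded to N3, and N3 to O5; in the other, C4 and N9 are the two ends of a triple bond. Two bonds form, C6-N9 and O5-C4, and you can trace the new ring through C4, O5, N3, C6 and N9. The group stands directly on C6, an atom that gains a bond, and N3 lies between C6 and O5.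

That leaves you with three questions. What does the change do to the barrier? Does it touch C6-N9, the bond on its own atom? Does it reach O5-C4, at the other end of the ring?

Let us take the energy first. For all that comes, unless the sentence names something else, read every energy as electronic energy at ωB97M-V/def2-TZVP on geometries from B3LYP-D3(BJ)/def2-SVP in the gas phase and every barrier as measured from the separated molecules. Across the pair, from the trifluoromethyl member to the chloro member the barrier in electronic energy above the separated molecules at ωB97M-V/def2-TZVP//B3LYP-D3(BJ)/def2-SVP in the gas phase goes down by 1.9 kcal/mol, from 11.0 kcal/mol to 9.1 kcal/mol.

Now, what do you see at the two transition states? The bond orders are of Wiberg's kind, in the IAO basis and the charges are IAO charges, at B3LYP-D3(BJ)/def2-SVP. The transition state is early in both members.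

Start with the bond on the changed atom. How long is C6-N9 at the saddle point? C6-N9 at the transition state of the trifluoromethyl member, 1.89 Å, is shorter than that bond at the transition state of the chloro member, 2.06 Å. Now go round to the other end of the ring. What does O5-C4 measure? O5-C4 at the transition state of the chloro member, 2.47 Å, is shorter than that bond at the transition state of the trifluoromethyl member, 2.87 Å. Which of the two new bonds has come further in the trifluoromethyl member? At the transition state of the trifluoromethyl member, O5-C4 is less advanced than C6-N9.

Next, the charges, atom by atom. What does O5 carry? The charge on O5 at the transition state of the trifluoromethyl member, -0.40 e, and that at the transition state of the chloro member, -0.39 e, are about the same. And N9, the atom that meets C6? The charge on N9 at the transition state of the trifluoromethyl member, -0.28 e, is more positive than that at the transition state of the chloro member, -0.33 e. The two carbons of the new bonds show 0.04 e on C6 at the transition state of the trifluoromethyl member and 0.24 e on C4. Beside them stand 0.02 e on C6 at the transition state of the chloro member and 0.22 e on C4.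

Where does the step end? The reaction energy in electronic energy between the separate, relaxed molecules of the two sides at ωB97M-V/def2-TZVP//B3LYP-D3(BJ)/def2-SVP in the gas phase for the chloro member, -79.3 kcal/mol, is lower than that for the trifluoromethyl member, -74.3 kcal/mol.

Does the O5-C4 distance go along with the barrier here?

In this pair the lower barrier in electronic energy above the separated molecules at ωB97M-V/def2-TZVP//B3LYP-D3(BJ)/def2-SVP in the gas phase goes with the shorter O5-C4 distance at the transition state.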